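`[CH:8]#[N+:9][S-:4].C[C:2]#[CH:1]`

Two new bonds have to be made: C8-C1 joins the carbon end of a three-atom chain to the unsubstituted carbon of propyne, and S4-C2 joins the sulfur end of that chain to the carbon of propyne that bears the methyl group. No bond breaks as the structures are drawn. C8-N9 and C1-C2, each a triple bond in its reactant, both stay in place as bonds of the new ring.

The chain is `C#[N+][S-]`, with the labels `[CH:8]#[N+:9][S-:4]`. It contains one carbon, one nitrogen and one sulfur, and it is neutral overall. C8 carries a single hydrogen and no other group. N9 stands in the middle of the chain and bears a formal positive charge. S4 is bonded to N9 alone and bears a formal negative charge.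

The partner is propyne, `C#CC`, with the labels `C[C:2]#[CH:1]`. C1 is its terminal carbon and carries a single hydrogen. C2 carries the methyl group, the only substituent in the whole system, which therefore sits directly on a reacting atom. The three remaining positions on the reacting carbons hold nothing but the two hydrogens and the link to nitrogen.

The whole change is `[CH:8]#[N+:9][S-:4].C[C:2]#[CH:1]>>C[c:2]1[s:4][n:9][cH:8][cH:1]1`. The product is a methylisothiazole, `Cc1ccns1`, a five-membered ring of one sulfur, one nitrogen and three carbons. With the labels `C[c:2]1[s:4][n:9][cH:8][cH:1]1`, the ring runs S4, N9, C8, C1, C2 and back to S4. The bond between S4 and N9 comes through from the reactant. The methyl group remains on C2, now the ring carbon next to S4. The two hydrogens remain on C8 and C1, which are neighbours in the ring. The product carries no formal charges.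

This reaction's class has a card, which rests on 41 reactions of our own computing; each is, as drawn, a 1,3-dipolar cycloaddition of a nitrile sulfide to an alkyne, and has a path that joins its two ends; all of them are computed here along the path that bonds the substituted carbon of the alkyne to the sulfur end of the dipole, and pair a nitrile sulfide with a terminal alkyne. The level is ωB97M-V/def2-TZVP//B3LYP-D3(BJ)/def2-SVP in the gas phase, the energies are electronic, and a barrier counts from the separated molecules. On the card the middle eight tenths of the barriers run from 5.6 kcal/mol to 11.5 kcal/mol, around a median of 8.4 kcal/mol. How far such an estimate carries, the members show: left out in turn and given the median of the others, they are missed by 1.9 kcal/mol on the mean; for 44% of them the estimate lies within two kcal/mol. The card's estimate for this reaction, made without it, comes to 8.4 kcal/mol. Computed for this reaction itself, the barrier is 11.6 kcal/mol. Against the card's middle eight tenths this barrier lies at the span's upper edge. At 3.2 kcal/mol too low, the estimate's miss is larger than the card's mean error of 1.9 kcal/mol. At the saddle point, C8-C1 measures 2.16 Å to 2.36 Å in eight of ten of the card's reactions, 2.24 Å by the card's estimate and 2.23 Å in the calculation; S4-C2 measures 2.71 Å to 3.32 Å in eight of ten of the card's reactions, 2.84 Å by the card's estimate and 2.98 Å in the calculation. The saddle point is early, judged by how far the bond changes have come.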